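Exam question: follow the step `N#CC[C:7](CC#N)=[S+:2][O-:8].FC(F)(F)OC[C:4]#[CH:1]>>N#CC[C:7]1(CC#N)[S:2][O:8][C:4](COC(F)(F)F)=[CH:1]1` along its path from the reactant end to the product end, and state where its transition state lies and how high its barrier is.

The reacting atoms form a ring of five atoms: C7, S2, O8, C4 and C1. Three of them come from the sulfine `N#CC[C:7](CC#N)=[S+:2][O-:8]`, and two come from the alkyne `[CH:1]#[C:4]COC(F)(F)F`. In the sulfine, C7 carries two cyanomethyl groups and is drawn double-bonded to S2; S2 bears a positive formal charge, and O8, the other neighbour of S2, bears a negative one. In the alkyne, C1 is the terminal carbon and carries the hydrogen, while C4 carries the methylene group, which in turn bears the trifluoromethoxy group.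

The ring closes through two new bonds, C7-C1 at one end of the alkyne and O8-C4 at the other. As drawn, C7-S2 drops to a single bond, and C1-C4 drops to a double bond. The product is `N#CC[C:7]1(CC#N)[CH:1]=[C:4](COC(F)(F)F)[O:8][S:2]1`, a ring of five atoms in which S2 sits between C7 and O8, and in which C4 and C1 stay joined by the double bond. C4 bears O8 and the methylene group there, and C1 bears C7 and the hydrogen. C7 keeps both cyanomethyl groups and is now a ring carbon with four single bonds. The two cyano groups and the trifluoromethyl group lie outside the ring and carry no changing bond.

The step drawn here, read from left to right, is a 1,3-dipolar cycloaddition of a sulfine (a thiocarbonyl oxide) to an alkyne.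

For the energies that come next, unless something else is named, an energy here is an electronic energy at B3LYP-D3(BJ)/def2-SVP in the gas phase, and a barrier is counted from the complex of the two partners. For the bonds and atoms, the charges are IAO charges and the bond orders are of Wiberg's kind, in the IAO basis. The path runs in one stage.

Where does the transition state lie? The transition state lies at 36% of the stretch of the path in which the bonds change. Judged by how far the bond changes have come, the transition state is early.

How high is the barrier? The calculation gives a 20.8 kcal/mol barrier in electronic energy above the complex of the two partners at B3LYP-D3(BJ)/def2-SVP in the gas phase. Beside it stands a 26.5 kcal/mol barrier in electronic energy above the complex of the two partners at ωB97M-V/def2-TZVP//B3LYP-D3(BJ)/def2-SVP in the gas phase.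

In the computed path the atoms to look at are C7 with C1 and O8 with C4: 36% into the stretch of the path in which the bonds change, the electronic energy at B3LYP-D3(BJ)/def2-SVP in the gas phase stands at 20.8 kcal/mol above the complex of the two partners; C7-C1 is 2.17 Å long (bond order 0.36), O8-C4 is 2.25 Å long (0.25). Which lengths do C7-C1 and O8-C4 reach further along the path? 97% into that stretch the energy stands at -33.2 kcal/mol; C7-C1 is 1.57 Å long (bond order 0.97), O8-C4 is 1.45 Å long (0.98). At 97% of that stretch the path is not yet at its end: the energy there lies 22.2 kcal/mol above the minimum at the product end of the path. The step has a reaction energy in electronic energy between the minima at the two ends of the path at B3LYP-D3(BJ)/def2-SVP in the gas phase that comes to -55.4 kcal/mol. The def2-SVP basis is too small for the bonds of oxidised sulfur. This step's reaction energy is better taken from ωB97M-V/def2-TZVP, which on the same geometries gives -48.8 kcal/mol.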